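Let us read the step off the drawing: `C[N+:5](=[CH2:10])[CH-:3]/[CH:6]=[C:8](/c1cccnc1)[CH3:2]>>C[N:5]([CH3:10])/[CH:3]=[CH:6]\[C:8](c1cccnc1)=[CH2:2]`. Start on the left. N5 carries a formal plus charge and three groups: a methyl group, the methylene end C10, joined by a double bond, and C3, which bears a formal minus charge. From C3 the chain runs through C6 to C8, with a double bond between C6 and C8. What sits on C8? Two groups: a pyridine ring and the methyl group C2, and that methyl group holds H2, the hydrogen that travels.

As drawn, from left to right, this step is a [1,6] shift of hydrogen from a methyl group, cis to the dipole on the far carbon of the vinyl group, to the methylene end of a vinyl azomethine ylide, giving an N-methyl-1-aminodiene.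

Now compare the right side. H2-C2 breaks and H2-C10 forms, so C10 has become a second methyl group on N5. C2-C8 rises to a double bond, C6-C3 rises to a double bond, C8-C6 drops to a single bond, and N5-C10 drops to a single bond. The formal charges are gone.

So what do you quote as the barrier of this step? How high is the saddle point above the reactant, and does the figure move when you change the kind of energy?

Before any number, fix the setting, unless another is named: electronic energy, ωB97M-V/def2-TZVP//B3LYP-D3(BJ)/def2-SVP, the gas phase, with a barrier measured from the reactant at its lowest located minimum. In those terms the calculation gives the step a barrier of 7.4 kcal/mol at ωB97M-V/def2-TZVP//B3LYP-D3(BJ)/def2-SVP in the gas phase, in electronic energy, above the reactant at its lowest located minimum.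

What comes next? Bring in zero-point energy and you have a barrier of 5.6 kcal/mol at ωB97M-V/def2-TZVP//B3LYP-D3(BJ)/def2-SVP in the gas phase, in electronic energy with zero-point energy, above the reactant at its lowest located minimum.

The enthalpy of activation is the difference in enthalpy between the transition state and the reactant, with zero-point energy, thermal energy and the pressure-volume term all included. For this step you get a barrier of 4.7 kcal/mol at ωB97M-V/def2-TZVP//B3LYP-D3(BJ)/def2-SVP in the gas phase, in enthalpy, above the reactant at its lowest located minimum. Now set that against the bare electronic energy: at B3LYP-D3(BJ)/def2-SVP in the gas phase, enthalpy in place of electronic energy lowers the barrier, counted from the reactant at its lowest located minimum, by 2.7 kcal/mol.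

And free energy? The harmonic treatment gives you a barrier of 7.5 kcal/mol at ωB97M-V/def2-TZVP//B3LYP-D3(BJ)/def2-SVP in the gas phase, in free energy (harmonic, 1 atm), above the reactant at its lowest located minimum. Where does that stand beside the electronic energy? At B3LYP-D3(BJ)/def2-SVP in the gas phase, free energy (harmonic, 1 atm) in place of electronic energy moves the barrier, counted from the reactant at its lowest located minimum, by 0.1 kcal/mol: the two values count as about the same.

What about the low modes? Treated after Grimme, they bring you to a barrier of 6.8 kcal/mol at ωB97M-V/def2-TZVP//B3LYP-D3(BJ)/def2-SVP in the gas phase, in free energy (low modes after Grimme, 1 atm), above the reactant at its lowest located minimum.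

Last comes the standard state. Move the harmonic free energy to the other standard state and you find a barrier of 7.5 kcal/mol at ωB97M-V/def2-TZVP//B3LYP-D3(BJ)/def2-SVP in the gas phase, in free energy (harmonic, 1 M), above the reactant at its lowest located minimum. Do the same with the Grimme treatment and you arrive at a barrier of 6.8 kcal/mol at ωB97M-V/def2-TZVP//B3LYP-D3(BJ)/def2-SVP in the gas phase, in free energy (low modes after Grimme, 1 M), above the reactant at its lowest located minimum.

Where does the step lead? The path has a reaction energy of -20.2 kcal/mol at B3LYP-D3(BJ)/def2-SVP in the gas phase, in electronic energy, between the minima at the two ends of the path. The step shows a reaction energy of -25.6 kcal/mol at ωB97M-V/def2-TZVP//B3LYP-D3(BJ)/def2-SVP in the gas phase, in electronic energy, between the minima at the two ends of the path.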